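`Fc1cccc([C@H:8]([CH:3]=[CH2:5])[O:4][C:9]#[N:1])c1`

The carbon C8 of the reactant `[CH2:5]=[CH:3][C@H:8]([O:4][C:9]#[N:1])c1cccc(F)c1` carries four groups: a hydrogen, a meta-fluorophenyl ring, a vinyl group made up of C3 and C5, and an oxygen, O4. O4 is bonded in turn to C9, and C9 is triply bonded to N1, so the oxygen bears a cyano group and the reactant is an allylic cyanate. C8 is a stereocentre as drawn, and it is both benzylic and allylic. Counting along the chain from N1 through C9, O4, C8 and C3 to C5 gives six atoms, with a nitrile nitrogen at one end and a terminal methylene carbon at the other. With labels on the reacting atoms, the step is drawn as `Fc1cccc([C@H:8]([CH:3]=[CH2:5])[O:4][C:9]#[N:1])c1>>Fc1cccc(/[CH:8]=[CH:3]\[CH2:5][N:1]=[C:9]=[O:4])c1`. Reading across the arrow, the product `[O:4]=[C:9]=[N:1][CH2:5]/[CH:3]=[CH:8]\c1cccc(F)c1` has an isocyanate group on a methylene carbon: N1 is now bonded to C5, and O4 stays on C9 and has parted from C8. One bond forms and one breaks, and the other four changes are changes of order. The stereocentre at C8 is gone in the product, where C8 is an alkene carbon bearing the aryl ring, and the alkene is drawn with that ring and C5 cis. The ring and its fluorine, meta to C8, appear unchanged on both sides. At the saddle point the reacting atoms N1, C9, O4, C8, C3 and C5 form a ring of six atoms. The question for this case is the height of that saddle point above the reactant end of the path.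

Energies are electronic, at B3LYP-D3(BJ)/def2-SVP; the barrier is counted from the minimum at the reactant end of the path; each number in a solvent rests on single points at the gas-phase geometries and is set against the gas phase; 0.5 kcal/mol or less counts as about the same. The structures at the two ends of this path are the cyanate and the isocyanate drawn above, joined by one saddle point. For this saddle point the calculation gives a barrier of 11.0 kcal/mol in the gas phase. The conductor-like model lowers the barrier by 2.2 kcal/mol in acetonitrile and lowers it by 1.1 kcal/mol in toluene. SMD lowers the barrier by 2.7 kcal/mol in acetonitrile and lowers it by 1.6 kcal/mol in toluene. For each solvent the two continuum models, the conductor-like one and SMD, give barriers within 0.5 kcal/mol of each other. The charges are IAO charges. The labelled atoms are, as drawn, N1, C9 and O4 of the cyanate group and C8, C3 and C5 of the allylic carbon chain: N1-C5 forms, O4-C8 breaks, C9-O4 and C8-C3 each rise to a double bond, C3-C5 drops to a single bond, and N1-C9 goes from a triple to a double bond. At the transition state the labelled atoms bear 0.14 e more charge, signs aside, than at the reactant end of the path. Of every 100 steps computed alike whose labelled atoms bear over 0.10 e more charge, signs aside, at the transition state, acetonitrile in the conductor-like model lowers the barrier in 64, leaves it about the same in 20 and raises it in 16: this step is one of the 64 with the lower barrier; in SMD acetonitrile lowers this step's barrier.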